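`C[Si:9](C)(C)[C@@H:8]1[CH:5]=[CH:4][CH:2]=[C:7]1c1ncco1>>C[Si:9](C)(C)[C@H:5]1[CH:8]=[C:7](c2ncco2)[CH:2]=[CH:4]1`

`C[Si:9](C)(C)[C@H:8]1[CH:5]=[CH:4][CH:2]=[C:7]1c1ccco1>>C[Si:9](C)(C)[C@@H:5]1[CH:8]=[C:7](c2ccco2)[CH:2]=[CH:4]1`

Each of the two reactions drawn here, read from left to right, is a [1,5]-sigmatropic shift of a silyl group around a cyclopentadiene ring.

Same in both reactions: a five-membered carbon ring with two double bonds and one saturated ring carbon, and on that saturated carbon a trimethylsilyl group. The labels run alike in both members. The silicon is Si9 and its ring carbon is C8, which also carries one hydrogen. Round the ring from C8 come C5, C4, C2 and C7, and C7 closes back onto C8; the reactants have their double bonds at C5-C4 and C2-C7. Si9-C5 forms and Si9-C8 breaks. C8-C7 rises to a double bond, and so does C4-C2. C5-C4 drops to a single bond, and so does C2-C7.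

The one group that changes sits on C7. The oxazol-2-yl member has an oxazole ring joined there through its carbon between oxygen and nitrogen. The 2-furyl member has a furan ring joined through a carbon next to oxygen. C7 is bonded directly to C8, the carbon that gives up the silicon, and it is one atom removed from C5, with C8 between them. Each product is a cyclopentadiene with the silyl group on C5, now the saturated ring carbon, and the group still on C7.

For either member a barrier is the height above the reactant at its lowest located minimum; both media use one set of geometries, optimised in the gas phase; at 1.0 kcal/mol or less a gap counts as too close to call; the kind of energy and the level stay the same throughout: electronic energy, at B3LYP-D3(BJ)/def2-SVP.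

The oxazol-2-yl member comes to a barrier of 15.1 kcal/mol in the gas phase, the 2-furyl member to one of 15.4 kcal/mol: 0.3 kcal/mol apart, and so too close to call.

For the oxazol-2-yl member the barrier in a conductor-like polarizable continuum model of acetonitrile is 13.7 kcal/mol, for the 2-furyl member it is 14.8 kcal/mol; the oxazol-2-yl member's is the lower by 1.1 kcal/mol.

The oxazol-2-yl member's barrier moves by -1.4 kcal/mol from the gas phase to the conductor-like model of acetonitrile, the 2-furyl member's by -0.6 kcal/mol; with its sign, as the 2-furyl member's barrier less the oxazol-2-yl member's, the gap reads +0.3 kcal/mol and then +1.1 kcal/mol: a move of 0.8 kcal/mol.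

Across 132 counted pairs of 107 reactions in this class, barriers move by 0.1 kcal/mol in the median, gaps by 0.2 kcal/mol, each taken without its sign; in eight of ten pairs the gap moves by 0.5 kcal/mol at most; the order that is called in the gas phase, in 98 pairs, stands in the conductor-like model of acetonitrile in 95, is turned round in none and is too close to call in 3; this pair is one of those counted.

Where a further pair of the class comes in, the gap in the conductor-like model of acetonitrile is estimated as the gap in the gas phase, plus or minus 0.5 kcal/mol in eight cases of ten; a barrier by itself moves by 0.1 kcal/mol in the median, no further than a gap (0.2 kcal/mol); how true the continuum model is lies outside these numbers.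

This pair's gap moves by 0.8 kcal/mol, beyond the allowance of 0.5 kcal/mol; the order of the two is too close to call in the gas phase and called in the conductor-like model of acetonitrile, with the oxazol-2-yl member the lower.

How often such an estimate holds was counted on some computed cases of the class; for further cases it may hold less often.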